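`C=C/[CH:4]=[N+:8](/C)[CH2-:2].C/[CH:3]=[CH:9]\OC(F)(F)F`

The ring to watch has five atoms, C2, N8, C4, C9 and C3, and the drawn reaction shows where they sit: `C=C/[CH:4]=[N+:8](/C)[CH2-:2].C/[CH:3]=[CH:9]\OC(F)(F)F>>C=C[C@@H:4]1[N:8](C)[CH2:2][C@@H:3](C)[C@H:9]1OC(F)(F)F`. As drawn, from left to right, this step is a 1,3-dipolar cycloaddition of an azomethine ylide to an alkene. Partner A is `C=C/[CH:4]=[N+:8](\[CH2-:2])C`, which bears C2, C4 and N8, and partner B is `C/[CH:3]=[CH:9]\OC(F)(F)F`, which bears C3 and C9. Two bonds form, C4-C9 and C2-C3, and they close the ring. C4-N8 drops to a single bond and C9-C3 drops to a single bond. As drawn, N8 bears the positive charge and C2 the negative one. Now the groups on those atoms. C4 carries a vinyl group, N8 a methyl group, and C2 is a plain methylene end. On partner B, C3 carries a methyl group and C9 a trifluoromethoxy group. The transition state is endo.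

That leaves plain questions. How long are the new bonds at the transition state, and how far has each come? Which partner hands electrons to the other? What does it cost to bend each one into shape, and how high is the climb?

Start with the path itself. The path runs in one stage. The optimised transition state has 2.45 Å for C4-C9 and 2.30 Å for C2-C3 at the transition state. The finished ring has a C4-C9 distance of 1.56 Å at the product end of the path and a C2-C3 distance of 1.53 Å. For the next question, by bond order is meant the Wiberg bond order in the IAO basis, by charge the IAO charge, at B3LYP-D3(BJ)/def2-SVP. The new bonds stand at a C4-C9 bond order of 0.25 at the transition state and a C2-C3 bond order of 0.33. C4-C9 has covered 24% of the way to its product bond order, and C2-C3 has covered 32% of the way to its product bond order. The bonds of the starting partners stand at a C4-N8 bond order of 1.27, a C9-C3 bond order of 1.57 and an N8-C2 bond order of 1.31. Where does that put this point between partners and product? This is an early transition state.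

Now the electrons: which way do they go? Partner A has given up 0.16 e of charge at the transition state, and partner B has taken up 0.16 e of charge at the transition state. And the frontier orbitals? The gap from the HOMO of partner A to the LUMO of partner B at B3LYP-D3(BJ)/def2-SVP, 4.4 eV, is smaller than the gap from the HOMO of partner B to the LUMO of partner A at B3LYP-D3(BJ)/def2-SVP, 6.1 eV.

From here on, energies are given in electronic energy at ωB97M-V/def2-TZVP//B3LYP-D3(BJ)/def2-SVP in the gas phase and a barrier is counted from the separated molecules, unless something else is named. Now the bill for bending the partners. The electronic distortion energy of partner A at B3LYP-D3(BJ)/def2-SVP in the gas phase, 9.2 kcal/mol, and that of partner B, 9.3 kcal/mol, are about the same. Against that cost stands an electronic interaction energy of -18.4 kcal/mol between the two distorted partners at the transition state at B3LYP-D3(BJ)/def2-SVP in the gas phase. How high is the climb from the separated molecules? The calculation gives a barrier that comes to 3.0 kcal/mol above the separated molecules, in electronic energy at ωB97M-V/def2-TZVP//B3LYP-D3(BJ)/def2-SVP in the gas phase. And where does the step end? It ends with a reaction energy that comes to -69.6 kcal/mol between the separate, relaxed molecules of the two sides, in electronic energy at ωB97M-V/def2-TZVP//B3LYP-D3(BJ)/def2-SVP in the gas phase.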